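Consider the rearrangement `[H]/[N:5]=[C:1](/O)[CH2:4][C:2](=O)O>>O=[C:2](O)[NH:5][C:1](O)=[CH2:4]`, in which one molecule gives one molecule. How high is the barrier of this step, and where between the two sides does its transition state stand? The convention for the answer is this: unless something else is named, an energy here is an electronic energy at B3LYP-D3/TZVP in the gas phase, and a barrier is counted from the reactant as the data set optimised it on its own. The energies are the RGD1 data set's own, at B3LYP-D3/TZVP; the set assigned the saddle point to this reaction with a trained classifier and reports no path followed from it at a DFT level; bond orders and charges are ours, at B3LYP-D3(BJ)/def2-SVP on the data set's geometries.

The solution begins with the drawn structures. In the reactant, C1 carries a hydroxyl group, a double bond to N5 and a single bond to the methylene carbon C4. The carboxyl carbon C2 is bonded to C4. In the product, C2 is bonded to N5, and C4 has become a terminal methylene carbon. Two bonds are therefore made and unmade: C2-N5 forms, and C4-C2 breaks. C4-C1 rises to a double bond, and C1-N5 drops to a single bond. The carboxyl group thus changes its place from carbon to nitrogen across three atoms, and the reacting atoms C1, C4, C2 and N5 close a ring of four atoms at the saddle point.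

What does such a ring cost? The forecaster reasoned that the nitrogen lone pair would have to reach the carboxyl carbon while the carbon-carbon bond was still largely intact. It reasoned that overlap in so small a ring would be poor and that the shift should therefore be costly. The forecaster thought that the empty carbonyl orbital on the carboxyl carbon could take up electron density from nitrogen, and that the hydroxyl groups could stabilise developing charge. The price was expected to be moderated somewhat by this help. The calculation gives a 57.3 kcal/mol barrier in electronic energy at B3LYP-D3/TZVP in the gas phase (above the reactant as the data set optimised it on its own). On the height of the barrier, the blind forecast of 46.0 kcal/mol for the barrier in electronic energy at B3LYP-D3/TZVP in the gas phase (above the reactant as the data set optimised it on its own) came out 11.3 kcal/mol too low.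

The two sides are then weighed against each other. The calculation gives a reaction energy of -1.5 kcal/mol in electronic energy at B3LYP-D3/TZVP in the gas phase (between the molecules of the two sides, each as the data set optimised it on its own). For the back reaction it gives a reverse barrier of 58.8 kcal/mol in electronic energy at B3LYP-D3/TZVP in the gas phase (above the product as the data set optimised it on its own).

How long are the two partial bonds at the saddle point? The forecaster expected both to be long. It reasoned that nitrogen is a good nucleophile toward the carboxyl carbon, so that the forming bond should be the shorter of the two. The calculated saddle point shows lengths of 1.55 Å for C2-N5 and 1.95 Å for C4-C2 at the transition state. For the forming bond, the forecast of 1.90 Å for C2-N5 came out 0.35 Å too long. For the breaking bond, the forecast of 2.05 Å for C4-C2 came out 0.10 Å too long, which counts as a hit.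

The remaining question is how far each bond has changed, and it needs a definition: the bond orders are of Wiberg's kind, in the IAO basis and the charges are IAO charges, at B3LYP-D3(BJ)/def2-SVP on the data set's geometries. The saddle point has C2-N5 with a bond order of 0.76 at the transition state and C4-C2 with a bond order of 0.50. As shares of the whole change, C2-N5 stands at 67% of its change in bond order, and C4-C2 stands at 49% of its change in bond order. On the comparison of the two: C2-N5 is further along than C4-C2 at the transition state. The two bonds of the backbone are found as C4-C1 with a bond order of 1.18 at the transition state and C1-N5 with a bond order of 1.46. The atoms at the two partial bonds carry a charge of 0.55 e on C2, a charge of -0.46 e on C4 and a charge of -0.32 e on N5. For the position of the saddle point between the two sides, on average the two forming and breaking bonds stand at 58% of their change in bond order, and the transition state is central.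

In short: a barrier of 57.3 kcal/mol in electronic energy at B3LYP-D3/TZVP in the gas phase (above the reactant as the data set optimised it on its own); a central transition state.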